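Note to self: one pair of molecules, four rival paths. Start with what is drawn. The diene `COC/[CH:7]=[CH:8]/[CH:6]=[CH2:3]` has a methoxymethyl group on its terminal carbon C7, with a saturated carbon between C7 and the ether oxygen. Its other terminal carbon, C3, is a plain methylene end, and C8 and C6 sit in the middle of the chain. The alkene `O=[N+]([O-])[CH:2]=[CH2:5]` has the nitro group on C2, while C5 is a methylene end. The nitro nitrogen carries a formal positive charge and one of its oxygens a formal negative one.

The fork is a question of which ends meet. In the ortho pairing, C3-C5 and C7-C2 form, and the carbon with the methoxymethyl group ends up bonded to the carbon with the nitro group. In the meta pairing, C3-C2 and C7-C5 form, and C5 stands between those two substituted carbons. Either way two bonds form and the product has a ring of six atoms. C6-C8 rises to a double bond, while C3-C6, C8-C7 and C5-C2 each drop to a single bond. Each pairing comes as an endo and an exo form, with a ring of six reacting atoms at the transition state. The exo ortho path leads to `COC[C@@H]1C=CCC[C@H]1[N+](=O)[O-]`, the endo meta path to `COC[C@H]1C=CC[C@@H]([N+](=O)[O-])C1`, the exo meta path to `COC[C@@H]1C=CC[C@@H]([N+](=O)[O-])C1` and the endo ortho path to `COC[C@H]1C=CCC[C@H]1[N+](=O)[O-]`.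

The forecaster reasoned that the diene would supply electrons and the nitroalkene would accept them. It thought the methoxymethyl group would act as a weak donor and raise the electron density most at C3. It reasoned that C5 would be the electron-poor site of the alkene. The forecaster judged that the ortho pairing would bring the polarised ends together properly and that the meta pairing would join the wrong ends. Both meta barriers should then lie above both ortho barriers. The forecaster reasoned that the nitro oxygens could interact with C8 and C6 in the endo arrangement, and that this would lower the barrier somewhat. The forecaster expected that the barriers would rise in the order endo ortho, exo ortho, endo meta and exo meta.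

Unless something else is named, an energy here is an electronic energy at ωB97M-V/def2-TZVP on geometries from B3LYP-D3(BJ)/def2-SVP in the gas phase, and a barrier is counted from the separated molecules. Turning to the four barriers, the blind forecast that the barriers would rise in the order the endo ortho path, the exo ortho path, the endo meta path and the exo meta path holds as far as the calculation tells them apart: in rising order of the barrier in electronic energy above the separated molecules at ωB97M-V/def2-TZVP//B3LYP-D3(BJ)/def2-SVP in the gas phase: the endo ortho path, 11.9 kcal/mol, and the exo ortho path, 12.5 kcal/mol, about the same; the endo meta path, 14.0 kcal/mol, and the exo meta path, 14.3 kcal/mol, about the same.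

Now the transition states: the charges are IAO charges and the bond orders are of Wiberg's kind, in the IAO basis, at B3LYP-D3(BJ)/def2-SVP. The transition state is early in all four paths. Each path has two new bonds to follow. C3-C5 has covered 43% of the way to its product bond order at the transition state of the exo ortho path, and C7-C2 has covered 20% of the way to its product bond order. C3-C5 is further along than C7-C2 at the transition state of the exo ortho path. The labels change with the meta pairing: C3-C2 has covered 27% of the way to its product bond order at the transition state of the endo meta path, and C7-C5 has covered 40% of the way to its product bond order. The same labels serve for the exo form: C3-C2 has covered 25% of the way to its product bond order at the transition state of the exo meta path, and C7-C5 has covered 40% of the way to its product bond order. Back in the ortho pairing, C3-C5 has covered 40% of the way to its product bond order at the transition state of the endo ortho path, and C7-C2 has covered 22% of the way to its product bond order. C3-C5 is further along than C7-C2 at the transition state of the endo ortho path.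

The alkene carbons come next: the calculation places C5 with a charge of -0.24 e at the transition state of the exo ortho path beside C2 with a charge of -0.13 e. Next to these stand C5 with a charge of -0.26 e at the transition state of the endo meta path and C2 with a charge of -0.11 e. Then come C5 with a charge of -0.25 e at the transition state of the exo meta path and C2 with a charge of -0.12 e. The remaining pair is C5 with a charge of -0.25 e at the transition state of the endo ortho path and C2 with a charge of -0.12 e.

Back to the energies, starting with the two ortho forms. The barrier in electronic energy above the separated molecules at ωB97M-V/def2-TZVP//B3LYP-D3(BJ)/def2-SVP in the gas phase of the endo ortho path and that of the exo ortho path lie 0.6 kcal/mol apart, which counts as about the same. The endo ortho path and the exo ortho path lie too close to name a winner. Crossing from ortho to meta, the barrier in electronic energy above the separated molecules at ωB97M-V/def2-TZVP//B3LYP-D3(BJ)/def2-SVP in the gas phase of the endo ortho path lies 2.1 kcal/mol below that of the endo meta path. The barrier in electronic energy above the separated molecules at ωB97M-V/def2-TZVP//B3LYP-D3(BJ)/def2-SVP in the gas phase of the endo ortho path lies 2.4 kcal/mol below that of the exo meta path. The spread comes to a range of 2.4 kcal/mol between the lowest and the highest value of the barrier in electronic energy above the separated molecules at ωB97M-V/def2-TZVP//B3LYP-D3(BJ)/def2-SVP in the gas phase in the series.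

Past the saddle points, the calculation arrives at a reaction energy on the exo ortho path of -51.2 kcal/mol in electronic energy between the separate, relaxed molecules of the two sides at ωB97M-V/def2-TZVP//B3LYP-D3(BJ)/def2-SVP in the gas phase. Next comes a reaction energy on the endo meta path of -50.1 kcal/mol in electronic energy between the separate, relaxed molecules of the two sides at ωB97M-V/def2-TZVP//B3LYP-D3(BJ)/def2-SVP in the gas phase. Beside it stands a reaction energy on the exo meta path of -51.3 kcal/mol in electronic energy between the separate, relaxed molecules of the two sides at ωB97M-V/def2-TZVP//B3LYP-D3(BJ)/def2-SVP in the gas phase. For the fourth product there is a reaction energy on the endo ortho path of -50.4 kcal/mol in electronic energy between the separate, relaxed molecules of the two sides at ωB97M-V/def2-TZVP//B3LYP-D3(BJ)/def2-SVP in the gas phase.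

One more set of barriers belongs in these notes, starting with a barrier of 4.0 kcal/mol in electronic energy above the separated molecules at B3LYP-D3(BJ)/def2-SVP in the gas phase on the exo ortho path. Next comes a barrier of 7.0 kcal/mol in electronic energy above the separated molecules at B3LYP-D3(BJ)/def2-SVP in the gas phase on the endo meta path. Beside it stands a barrier of 7.1 kcal/mol in electronic energy above the separated molecules at B3LYP-D3(BJ)/def2-SVP in the gas phase on the exo meta path. The fourth entry is a barrier of 3.7 kcal/mol in electronic energy above the separated molecules at B3LYP-D3(BJ)/def2-SVP in the gas phase on the endo ortho path.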